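`COC(=O)c1cc[c:1]([S@+:6]([CH2-:2])[CH2:5][CH3:8])cc1`

Sulfur S6 carries a formal positive charge and three carbons: C1 of a benzene ring with an ester group para to it, the methylene carbon C2 with a formal negative charge, and C5 of an ethyl group. The other ethyl carbon, C8, is a methyl carbon, and H8 is one of its hydrogens.

The step in question is `COC(=O)c1cc[c:1]([S@+:6]([CH2-:2])[CH2:5][CH3:8])cc1>>COC(=O)c1cc[c:1]([S:6][CH3:2])cc1.[CH2:5]=[CH2:8]`. As drawn, from left to right, this step is an alpha',beta elimination of a free sulfonium ylide over five centres, the ylide carbon taking the beta hydrogen, giving an alkene and a sulfide. The H8-C2 bond forms, while H8-C8 and C5-S6 break. C5 and C8 leave as the alkene, and S6 keeps C1 and C2.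

How hard should this be from the structures alone? The forecaster reasoned that C2 would be a strong base and would take H8 readily. The forecaster argued that the cyclic path would still cost energy, and that C5-S6 would have to stretch during the transfer. The forecaster expected the ester group to pull electron density from sulfur, which would raise the barrier.

And how far downhill should the step run? The forecaster reasoned that the separated charges of the reactant would be gone in the neutral products. The forecaster expected a new carbon-hydrogen bond and a carbon-carbon pi bond to replace a polarized carbon-sulfur bond, a tally that mistakenly leaves out the loss of the H8-C8 bond. The forecaster concluded that the step would release a great deal of energy.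

So how high is the barrier? The level is ωB97M-V/def2-TZVP//B3LYP-D3(BJ)/def2-SVP in the gas phase, the energies are given in electronic energy and a barrier is counted from the reactant at its lowest located minimum, unless something else is named. The calculation gives a barrier of 20.3 kcal/mol at ωB97M-V/def2-TZVP//B3LYP-D3(BJ)/def2-SVP in the gas phase, in electronic energy, above the reactant at its lowest located minimum. The blind forecast of 24.0 kcal/mol for the barrier in electronic energy above the reactant at its lowest located minimum at ωB97M-V/def2-TZVP//B3LYP-D3(BJ)/def2-SVP in the gas phase proved 3.7 kcal/mol too high.

What becomes of that number when the kind of energy changes? The next entry is a barrier of 18.1 kcal/mol at ωB97M-V/def2-TZVP//B3LYP-D3(BJ)/def2-SVP in the gas phase, in electronic energy with zero-point energy, above the reactant at its lowest located minimum. The enthalpy of activation is the enthalpy difference between saddle point and reactant: the electronic energy difference plus zero-point energy, thermal energy and the pressure-volume term. Here the saddle point has a barrier of 17.6 kcal/mol at ωB97M-V/def2-TZVP//B3LYP-D3(BJ)/def2-SVP in the gas phase, in enthalpy, above the reactant at its lowest located minimum. Free energy brings a barrier of 18.3 kcal/mol at ωB97M-V/def2-TZVP//B3LYP-D3(BJ)/def2-SVP in the gas phase, in free energy (harmonic, 1 atm), above the reactant at its lowest located minimum. The other standard state brings a barrier of 18.3 kcal/mol at ωB97M-V/def2-TZVP//B3LYP-D3(BJ)/def2-SVP in the gas phase, in free energy (harmonic, 1 M), above the reactant at its lowest located minimum. The treatment of low modes yields a barrier of 18.4 kcal/mol at ωB97M-V/def2-TZVP//B3LYP-D3(BJ)/def2-SVP in the gas phase, in free energy (low modes after Grimme, 1 atm), above the reactant at its lowest located minimum. Its counterpart for the other standard state is a barrier of 18.4 kcal/mol at ωB97M-V/def2-TZVP//B3LYP-D3(BJ)/def2-SVP in the gas phase, in free energy (low modes after Grimme, 1 M), above the reactant at its lowest located minimum.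

What do other levels make of the same geometries? The barrier in electronic energy above the reactant at its lowest located minimum in the gas phase, always with the saddle point and the minima on both sides as optimised at B3LYP-D3(BJ)/def2-SVP, comes to 11.8 kcal/mol at B3LYP-D3(BJ)/def2-SVP, 12.8 kcal/mol at B3LYP/6-31G(d), 15.4 kcal/mol at B3LYP-D3(BJ)/def2-TZVP, 17.1 kcal/mol at ωB97X-D/6-311+G(d,p) and 20.3 kcal/mol at ωB97M-V/def2-TZVP. In one comparison, set against B3LYP-D3(BJ)/def2-SVP, B3LYP-D3(BJ)/def2-TZVP//B3LYP-D3(BJ)/def2-SVP raises the barrier, counted from the reactant at its lowest located minimum, by 3.6 kcal/mol; both barriers are in electronic energy in the gas phase. In another, set against B3LYP-D3(BJ)/def2-SVP, ωB97X-D/6-311+G(d,p)//B3LYP-D3(BJ)/def2-SVP raises the barrier, counted from the reactant at its lowest located minimum, by 5.3 kcal/mol; both barriers are in electronic energy in the gas phase.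

What does a surrounding continuum do? The barrier, counted from the reactant at its lowest located minimum, rises by 1.6 kcal/mol on the way from the gas phase into a conductor-like polarizable continuum model of acetonitrile, at B3LYP-D3(BJ)/def2-SVP, in electronic energy. Likewise, the barrier, counted from the reactant at its lowest located minimum, rises by 1.7 kcal/mol on the way from the gas phase into the SMD (solvation model based on density) continuum model of acetonitrile, at B3LYP-D3(BJ)/def2-SVP, in electronic energy. For the other solvent, the barrier, counted from the reactant at its lowest located minimum, moves by 0.8 kcal/mol on the way from the gas phase into a conductor-like polarizable continuum model of toluene, at B3LYP-D3(BJ)/def2-SVP, in electronic energy: the two values count as about the same. In the same way, the barrier, counted from the reactant at its lowest located minimum, moves by 0.6 kcal/mol on the way from the gas phase into the SMD (solvation model based on density) continuum model of toluene, at B3LYP-D3(BJ)/def2-SVP, in electronic energy: the two values count as about the same.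

Where does the step lead? The path ends with a reaction energy of -30.8 kcal/mol at ωB97M-V/def2-TZVP//B3LYP-D3(BJ)/def2-SVP in the gas phase, in electronic energy, between the minima at the two ends of the path. The same path also shows a reaction energy of -35.4 kcal/mol at B3LYP-D3(BJ)/def2-SVP in the gas phase, in electronic energy, between the minima at the two ends of the path. The separated molecules have a reaction energy of -27.5 kcal/mol at ωB97M-V/def2-TZVP//B3LYP-D3(BJ)/def2-SVP in the gas phase, in electronic energy, between the separate, relaxed molecules of the two sides. The blind forecast of -28.0 kcal/mol for the reaction energy in electronic energy between the separate, relaxed molecules of the two sides at ωB97M-V/def2-TZVP//B3LYP-D3(BJ)/def2-SVP in the gas phase proved 0.5 kcal/mol too low, which counts as a hit.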